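In `CC[C:8]#[CH:2].C[BH:6]C>>CC[C:8](=[CH2:2])[B:6](C)C`, the bonds to be made are C8-B6 and C2-H6, and the bond to be broken is B6-H6. The step drawn here, read from left to right, is a hydroboration of an alkyne by a free monomeric borane, boron and hydrogen adding to one side over four centres. The alkyne, `CC[C:8]#[CH:2]`, is a four-carbon chain with its triple bond at the end: C2 is the terminal carbon and carries one hydrogen, and C8 carries an ethyl group. The borane, `C[BH:6]C`, is dimethylborane: B6 bears two methyl groups and H6. The product, `CC[C:8](=[CH2:2])[B:6](C)C`, is an alkenylborane with a double bond between C8 and C2, where the alkyne has a triple bond. In the product, C8 is the inner alkene carbon and bears the ethyl group and the dimethylboryl group. C2 is a methylene end that holds the former H6 and the hydrogen of the alkyne. B6 has three carbon neighbours in the product: C8 and the two methyl carbons. Only the level of the energy changes: the geometries are those of B3LYP-D3(BJ)/def2-SVP; a reaction energy is the difference between the separate, relaxed molecules of the two sides; electronic energies in the gas phase are used throughout. At B3LYP-D3(BJ)/def2-SVP this step's reaction energy is -50.7 kcal/mol; at ωB97M-V/def2-TZVP it is -47.6 kcal/mol, a shift of +3.1 kcal/mol. Within the class, over 104 counted steps, the shift has its median at +3.6 kcal/mol; +2.8 kcal/mol to +4.4 kcal/mol holds eight of ten; this step, one of those counted, lies inside that span. Given a further step of the class, the class's rule gives its reaction energy at ωB97M-V/def2-TZVP as the one at B3LYP-D3(BJ)/def2-SVP plus 3.6 kcal/mol, allowing 0.8 kcal/mol, that span's farthest reach from its median; such a margin covers the move from one level to the other and says nothing of the error left at the second. For this step the rule yields -50.7 kcal/mol plus 3.6 kcal/mol, that is -47.1 kcal/mol; the calculation at ωB97M-V/def2-TZVP has -47.6 kcal/mol, 0.5 kcal/mol away, inside the margin.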